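`Cl[C:5]#[N+:2][O-:1].[CH2:4]=[S:9]>>Cl[C:5]1=[N:2][O:1][CH2:4][S:9]1`

`Cl[C:5]#[N+:2][O-:1].C[CH:4]=[S:9]>>C[C@@H:4]1[O:1][N:2]=[C:5](Cl)[S:9]1`

The two reactions shown share their class: either one, taken from left to right as drawn, is a 1,3-dipolar cycloaddition of a nitrile oxide to a thiocarbonyl group.

The single change between the two reactions lies on C4: one of the two hydrogen atoms that C4 carries in the hydrogen member is a methyl group in the methyl member. On the left-hand side of each reaction stand two molecules: the nitrile oxide, with chlorine on C5, a triple bond C5-N2, and N2 bonded to O1, with a positive formal charge on N2 and a negative one on O1; and the thiocarbonyl compound, with a double bond S9-C4. On the right-hand side stands one molecule, a five-membered ring of O1, N2, C5, S9 and C4, with no formal charges. Two bonds form, C5-S9 and O1-C4. C5-N2 drops to a double bond and S9-C4 drops to a single bond. The changed group sits directly on C4, an atom whose bonds change: on the left-hand side on the thiocarbonyl carbon, on the right-hand side on the ring carbon between O1 and S9.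

A difference of 1.0 kcal/mol or less is too close to call; above that, the lower reaction energy is the more negative or less positive one; the same structures, optimised at B3LYP-D3(BJ)/def2-SVP, are used for both kinds of energy, and the harmonic frequencies come from that level; what is compared throughout is the reaction energy at B3LYP-D3(BJ)/def2-SVP in the gas phase; right-hand side less left-hand side, taken between the separate, relaxed molecules of the two sides: that is either member's reaction energy; each free energy is that of ideal gases at 1 atm and 298.15 K; both reactions join two molecules into one; the entropy lost with the free motion of two molecules enters only the free energy, with a plus sign.

The hydrogen member has a reaction energy of -50.8 kcal/mol in electronic energy, the methyl member one of -49.8 kcal/mol; with a difference of 1.0 kcal/mol no lower member is named.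

In free energy, -33.6 kcal/mol is computed as the reaction energy of the hydrogen member, -31.8 kcal/mol as that of the methyl member: a difference of 1.8 kcal/mol, and the hydrogen member lies lower.

The difference, the methyl member's reaction energy less the hydrogen member's, is itself a reaction energy: that of a formal exchange, the methyl member's reaction run forwards and the hydrogen member's run backwards.

The hydrogen member's reaction energy shifts by +17.2 kcal/mol between electronic energy and free energy; the methyl member's shifts by +18.0 kcal/mol; with its sign, the difference is +1.0 kcal/mol before and +1.8 kcal/mol after the change, 0.8 kcal/mol apart.

For 83 counted pairs from 59 reactions of the class, a reaction energy shifts by 16.4 kcal/mol in the median, a difference by 0.8 kcal/mol (sizes only); eight in ten differences change by 1.0 kcal/mol at most; of 55 pairs with a lower member in electronic energy, that member is still the lower in free energy in 53, the other one in none, and the call is too close in 2; the pairs counted for the class include this pair.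

Given a further pair from this class, the difference in electronic energy is kept as the estimate in free energy, with 1.0 kcal/mol either way covering eight cases out of ten; in 53 of the 55 ranked pairs the lower member stays the same; single reaction energies are shifted at least twice as much, 16.4 kcal/mol against 0.8 kcal/mol in the median; agreement between the two settings is counted; the accuracy of the harmonic treatment is a separate matter.

For this pair the rule is off by 0.8 kcal/mol, a miss within the 1.0 kcal/mol that covers eight pairs in ten; in electronic energy no lower member can be named, while in free energy the hydrogen member lies lower.

How often such an estimate holds was counted on some computed cases of the class; for further cases it may hold less often.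

On the same geometries the more reliable ωB97M-V/def2-TZVP gives electronic reaction energies of -59.0 kcal/mol for the hydrogen member and -57.8 kcal/mol for the methyl member.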